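The groups on the reacting atoms can be read from the step as drawn, `[N-:7]=[N+:8]=[O:5].CCC[C:9]#[C:2]C>>CCC[c:9]1[o:5][n:8][n:7][c:2]1C`. As drawn, from left to right, this step is a 1,3-dipolar cycloaddition of nitrous oxide to an alkyne. In `CCC[C:9]#[C:2]C`, a propyl group sits on C9 and a methyl group on C2, and neither carbon of the triple bond bears hydrogen. In `[N-:7]=[N+:8]=[O:5]`, a chain of three atoms runs from N7, with its formal negative charge, through N8, with its formal positive charge, to O5, and no substituent sits on any of them. Two bonds form: O5-C9 joins the oxygen end to the propyl-bearing carbon, and N7-C2 joins the nitrogen end to the methyl-bearing carbon. In `CCC[c:9]1[o:5][n:8][n:7][c:2]1C`, the drawn product, the five ring atoms run C9, O5, N8, N7, C2, and the former triple bond C9-C2 is a ring bond. Nothing was optimised in a solvent model: the gas-phase geometries are kept, and the energy in such a model is computed on them as they are; each barrier stands above the separated molecules; one level serves throughout, B3LYP-D3(BJ)/def2-SVP, and the energies are electronic. The barrier of this step is 25.1 kcal/mol in a conductor-like polarizable continuum model of acetonitrile, 24.5 kcal/mol in the SMD (solvation model based on density) continuum model of acetonitrile: the change of model shifts the barrier by -0.6 kcal/mol. With 99 steps of this class counted, the same change of model shifts the barrier by -1.1 kcal/mol in the median, and by -1.2 kcal/mol to -0.7 kcal/mol in eight of ten; this step belongs to those counted and lies above that span. Should a further step of the class come up, take 1.1 kcal/mol off its barrier in the conductor-like model of acetonitrile to estimate the one in the SMD model of acetonitrile; that estimate has a margin of 0.4 kcal/mol (so far does the span reach from its median); the margin speaks of the shift alone and leaves open whether either model is right. For the step at hand, 25.1 kcal/mol less 1.1 kcal/mol gives 24.0 kcal/mol; in the SMD model of acetonitrile the calculation finds 24.5 kcal/mol, and that leaves 0.5 kcal/mol, outside the margin; had nothing been taken off, 0.6 kcal/mol would lie between the two.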